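The groups on and next to the reacting atoms can be read straight off the reaction as drawn: `C=CC[N+:7](=[CH2:3])[O-:2].COC(=O)O[CH:6]=[CH2:8]>>C=CC[N:7]1[CH2:3][C@@H:6](OC(=O)OC)[CH2:8][O:2]1`. As drawn, from left to right, this step is a 1,3-dipolar cycloaddition of a nitrone to an alkene.

The nitrone `C=CC[N+:7](=[CH2:3])[O-:2]` has the methylene carbon C3, with two hydrogens, joined by a double bond to N7. N7 bears a formal positive charge, the allyl group and O2, and O2 bears a formal negative charge. The alkene `COC(=O)O[CH:6]=[CH2:8]` is methyl vinyl carbonate: C6 carries one hydrogen and the oxygen of the methoxycarbonyloxy group, and C8 is a methylene end with two hydrogens. The drawing pairs the reacting atoms in one way: C3 with C6, and O2 with C8.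

On the product side stands `C=CC[N:7]1[CH2:3][C@@H:6](OC(=O)OC)[CH2:8][O:2]1`, a saturated five-membered ring of N7, C3, C6, C8 and O2 in that order, with no formal charge on any atom. The new bonds are C3-C6 and O2-C8. C3-N7 drops to a single bond, and C6-C8 drops to a single bond. No pair of atoms bonded on the reactant side stands unbonded on the product side. C6, the ring atom bearing the methoxycarbonyloxy group, is drawn as a stereocentre with a defined configuration.

Reaction energies are differences between the separate, relaxed molecules of the two sides; both levels are run on one set of geometries, from B3LYP-D3(BJ)/def2-SVP; the energies are electronic, in the gas phase. This step's reaction energy is -35.1 kcal/mol at M06-2X/def2-TZVP and -36.3 kcal/mol at ωB97M-V/def2-TZVP: a shift of -1.2 kcal/mol. In this class, with 482 steps counted, the shift has its median at -1.6 kcal/mol; -2.5 kcal/mol to -0.8 kcal/mol holds eight of ten; among those counted, this step lies inside that span. Given a further step of the class, the reaction energy at ωB97M-V/def2-TZVP is estimated as the one at M06-2X/def2-TZVP less 1.6 kcal/mol, allowing 0.9 kcal/mol, that span's farthest reach from its median; it is the shift's spread that the margin measures: how near either level comes to the true value is another matter. For this step the rule yields -35.1 kcal/mol less 1.6 kcal/mol, that is -36.7 kcal/mol; the value computed at ωB97M-V/def2-TZVP is -36.3 kcal/mol, 0.4 kcal/mol away, inside the margin.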